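`CC(=O)C[N:4]1CCCC1.C[CH2:3][Br:5]`

Note to self, for when I come back to this one. Two bonds have to change: N4-C3 forms and C3-Br5 breaks. The list of changes holds nothing else. The reaction as drawn:

`CC(=O)C[N:4]1CCCC1.C[CH2:3][Br:5]>>CC(=O)C[N+:4]1([CH2:3]C)CCCC1.[Br-:5]`

The step drawn here, read from left to right, is a Menshutkin reaction (an amine with an alkyl halide).

Read the left side atom by atom. The amine `CC(=O)C[N:4]1CCCC1` has N4 in a saturated ring of five atoms, four of them carbon. The third substituent on N4 is a methylene group joined to a ketone carbonyl, and that carbonyl carries a methyl group. So N4 has three carbon neighbours and no formal charge. The halide `C[CH2:3][Br:5]` is small: C3 is a methylene carbon bonded to a methyl group and to Br5.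

Now the right side. In `C[CH2:3][N+:4]1(CC(C)=O)CCCC1`, N4 has four carbon neighbours: the two ring carbons, the methylene carbon of the side chain, and C3. N4 carries a formal positive charge there, and `[Br-:5]` is the free bromide ion with a formal negative charge. Two neutral molecules stand on the left and two ions on the right. The ring and the ketone group look the same on both sides, and none of their bonds is on the list. Everything to track sits on three atoms: N4, C3 and Br5.

Two conventions to keep straight for everything below. Unless something else is named, an energy here is an electronic energy at B3LYP-D3(BJ)/ma-def2-SVP (with p functions on hydrogen) in a conductor-like polarizable continuum model of acetonitrile, and a barrier is counted from the complex of the two partners; the geometries were optimised in that medium too. Also, bond orders are Wiberg bond orders in the IAO basis and charges are IAO charges.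

Now walk the path from the reactant end, watching the pair N4 and C3, and the bond C3-Br5. 2% into the stretch of the path in which the bonds change, the electronic energy at B3LYP-D3(BJ)/ma-def2-SVP (with p functions on hydrogen) in a conductor-like polarizable continuum model of acetonitrile stands at 3.2 kcal/mol above the complex of the two partners; N4-C3 is 2.74 Å long (bond order 0.04), C3-Br5 is 2.11 Å long (0.86).

The path has a single stage.

Where does the transition state lie? The transition state comes at 40% of the stretch of the path in which the bonds change. Judged by how far the bond changes have come at the transition state, 39% on average (under 40% early, over 60% late), the transition state is early; the per cent of the stretch says where it lies on the way, which is another measure.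

How high is it? The climb comes out as a barrier of 9.9 kcal/mol in electronic energy above the complex of the two partners at B3LYP-D3(BJ)/ma-def2-SVP (with p functions on hydrogen) in a conductor-like polarizable continuum model of acetonitrile. Beside it stands a barrier of 15.1 kcal/mol in electronic energy above the complex of the two partners at ωB97M-V/def2-TZVP//B3LYP-D3(BJ)/ma-def2-SVP (with p functions on hydrogen) in a conductor-like polarizable continuum model of acetonitrile.

Back to N4-C3 and C3-Br5 for a second look. 74% into the stretch of the path in which the bonds change, the electronic energy at B3LYP-D3(BJ)/ma-def2-SVP (with p functions on hydrogen) in a conductor-like polarizable continuum model of acetonitrile stands at 1.1 kcal/mol above the complex of the two partners; N4-C3 is 1.95 Å long (bond order 0.65), C3-Br5 is 2.80 Å long (0.13).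

At 74% of that stretch the path is not yet at its end: the energy there lies 27.0 kcal/mol above the minimum at the product end of the path. The step has a reaction energy of -25.9 kcal/mol in electronic energy between the minima at the two ends of the path at B3LYP-D3(BJ)/ma-def2-SVP (with p functions on hydrogen) in a conductor-like polarizable continuum model of acetonitrile.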